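`Clc1cccc([C:1]#[N+:8][O-:7])c1.O=C[C:6](Cl)=[CH2:3]`

Which groups sit on the atoms that react? C1 carries a benzene ring with a chlorine at a meta position, and a triple bond joins it to N8. N8 bears a formal plus charge and holds O7, which bears a formal minus charge. In the other molecule C6 carries a chlorine and a formyl group, and a double bond joins it to C3, a methylene end with two hydrogens and no other group. The reaction as drawn is `Clc1cccc([C:1]#[N+:8][O-:7])c1.O=C[C:6](Cl)=[CH2:3]>>O=C[C@:6]1(Cl)[O:7][N:8]=[C:1](c2cccc(Cl)c2)[CH2:3]1`.

Which atom meets which? C1 and O7 are the ends of a chain of three atoms, and C3 and C6 are the ends of the double bond. In the product C1 is bonded to C3, and O7 is bonded to C6. So the methylene end meets the carbon with the chlorophenyl ring, and the oxygen meets the carbon with the chlorine and the formyl group.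

What does the product keep? C6 keeps its chlorine and its formyl group, and it now has four different groups on it: the chlorine, the formyl group, O7 and C3. C3 keeps both hydrogens and stands between C1 and C6. C1 keeps its chlorophenyl ring. N8 stays bonded to O7, and the formal charges on N8 and O7 are gone.

What shape do the reacting atoms take on the way? At the saddle point C1, C3, C6, O7 and N8 form a ring of five atoms, and the carbonyl of the formyl group is s-cis to the reacting C3-C6 double bond.

How high is the saddle point above the complex of the two partners? Energies are electronic, at B3LYP-D3(BJ)/def2-SVP; the barrier is counted from the complex of the two partners; each number in a solvent rests on single points at the gas-phase geometries and is set against the gas phase; 0.5 kcal/mol or less counts as about the same. The calculation gives this step a barrier of 13.2 kcal/mol in the gas phase.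

In the conductor-like model acetonitrile lowers the barrier by 0.4 kcal/mol and toluene lowers it by 0.2 kcal/mol: both count as about the same as in the gas phase. In SMD acetonitrile lowers the barrier by 1.0 kcal/mol and toluene lowers it by 0.5 kcal/mol: the second counts as about the same as in the gas phase. The two continuum models part most for acetonitrile: SMD gives a barrier 0.6 kcal/mol lower than the conductor-like model.

Charges are IAO charges. The labelled atoms as drawn are C1, the carbon bearing the chlorophenyl ring; N8 and O7, the nitrogen and the oxygen of the chain; C3, the methylene carbon; and C6, the carbon bearing the chlorine and the formyl group: C1-C3 and O7-C6 form, C1-N8 drops to a double bond and C3-C6 drops to a single bond. The labelled atoms bear about as much charge, whatever its sign, at the transition state as at the reactant end of the path. Take 100 steps computed alike whose labelled atoms bear about as much charge, signs aside, at the transition state: acetonitrile in the conductor-like model lowers the barrier in 48 of them, leaves it about the same in 35 and raises it in 17; this step is among the 35 with about the same barrier; in SMD acetonitrile lowers this step's barrier.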